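`C[C@@H:4](CC#N)[C:1](=O)[CH:6]=[N+:9]=[N-:2]`

Besides its oxygen, the carbonyl carbon C1 in `C[C@@H:4](CC#N)[C:1](=O)[CH:6]=[N+:9]=[N-:2]>>C[C@@H:4](CC#N)[CH:6]=[C:1]=O.[N:9]#[N:2]` has two neighbours: the diazo carbon C6 on one side and the saturated carbon C4 on the other. C6 bears one hydrogen and the diazo nitrogens, with N9 in the middle carrying a formal plus charge and N2 at the end carrying a formal minus charge. C4 is a stereocentre. It bears a hydrogen, a methyl group and a methylene group that ends in a cyano group. The starting material is a ketone with a diazo group on one flank and a branched chain with a nitrile on the other, and one molecule goes in while two come out. In this step C6-N9 breaks, and the two nitrogens leave as a nitrogen molecule, with N9-N2 rising to a triple bond. In the same step the chain moves across the carbonyl carbon: C4-C1 breaks and C4-C6 forms. C1-C6 rises to a double bond. C1 is now the central carbon of a ketene, bearing its oxygen and C6, while C6 now bears its hydrogen and C4.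

47 reactions that we have computed ourselves make up a card (a summary in numbers, counted over reactions of one class) of this reaction's class: each is, as drawn, a Wolff rearrangement; they all start from a diazoketone whose carbonyl carbon is bound to a CH2 group or a saturated CH group. The setting: electronic energy, ωB97M-V/def2-TZVP//B3LYP-D3(BJ)/def2-SVP, the gas phase; a barrier is measured from the minimum at the reactant end of the path. The card's median barrier is 33.9 kcal/mol, and eight of ten of its barriers lie between 32.7 kcal/mol and 37.0 kcal/mol. Estimating each member by the median of all the others gives a mean absolute error of 1.4 kcal/mol, and 81% of the members come out within two kcal/mol. Without this reaction in the count the card's median, its estimate, is 33.9 kcal/mol. For this reaction the calculation gives a barrier of 33.0 kcal/mol. Of the card's barriers eight in ten fill a range, and this one lies inside it. The estimate is 0.9 kcal/mol too high; this miss is smaller than the card's mean error, 1.4 kcal/mol. At the saddle point, for C4-C6 the card's middle eight tenths run from 2.21 Å to 2.28 Å, the card's estimate is 2.24 Å, the calculated length 2.23 Å; for C4-C1 the card's middle eight tenths run from 1.59 Å to 1.66 Å, the card's estimate is 1.61 Å, the calculated length 1.61 Å; for C6-N9 the card's middle eight tenths run from 2.09 Å to 2.22 Å, the card's estimate is 2.15 Å, the calculated length 2.20 Å.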